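Two new bonds have to be made in `Clc1cccc([N:6]=[N+:3]=[N-:2])c1.C[C:7]#[C:5]c1ccoc1>>C[c:7]1[n:6](-c2cccc(Cl)c2)[n:3][n:2][c:5]1-c1ccoc1`: N6-C7 and N2-C5. No bond has to break outright. N6-N3, N3-N2 and C7-C5 stay in place in the product, each between the same two atoms. I read the groups off the drawing. N6 carries the chlorophenyl ring, C7 the methyl group, C5 the furan ring. The product ring holds N6, N3, N2, C5 and C7, five atoms in all.

The step drawn here, read from left to right, is a 1,3-dipolar cycloaddition of an azide to an alkyne.

At the saddle point the reacting atoms form a ring of five atoms. I take that saddle point and the minima on both sides as optimised at B3LYP-D3(BJ)/def2-SVP in the gas phase. Every other level here is a single point on those structures. How high is the barrier at the geometry's own level? What does each single point give for this same saddle point? How far does each number lie from the one I start with?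

Unless something else is named, barriers are counted from the separated molecules and given in electronic energy, in the gas phase, at B3LYP-D3(BJ)/def2-SVP.

I begin at the geometry's own level, with a barrier that comes to 15.5 kcal/mol in electronic energy above the separated molecules at B3LYP-D3(BJ)/def2-SVP in the gas phase. Now the single points. I keep the basis set and leave off the dispersion term. That single point delivers a barrier that comes to 23.0 kcal/mol in electronic energy above the separated molecules at B3LYP/def2-SVP//B3LYP-D3(BJ)/def2-SVP in the gas phase. Next I restore the dispersion term and change the basis set. Here I find a barrier that comes to 19.1 kcal/mol in electronic energy above the separated molecules at B3LYP-D3(BJ)/def2-TZVP//B3LYP-D3(BJ)/def2-SVP in the gas phase. Then I stay on that basis set and change the functional. The result is a barrier that comes to 18.9 kcal/mol in electronic energy above the separated molecules at PBE0-D3(BJ)/def2-TZVP//B3LYP-D3(BJ)/def2-SVP in the gas phase. The last single point returns to the basis set of the geometry with a further functional, and it brings a barrier that comes to 20.0 kcal/mol in electronic energy above the separated molecules at ωB97X-D/def2-SVP//B3LYP-D3(BJ)/def2-SVP in the gas phase.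

What about the two ends of the step? The geometry's own level has a reaction energy of -68.6 kcal/mol in electronic energy between the separate, relaxed molecules of the two sides at B3LYP-D3(BJ)/def2-SVP in the gas phase. With the dispersion term left off I get a reaction energy of -60.0 kcal/mol in electronic energy between the separate, relaxed molecules of the two sides at B3LYP/def2-SVP//B3LYP-D3(BJ)/def2-SVP in the gas phase. The changed basis set brings a reaction energy of -61.3 kcal/mol in electronic energy between the separate, relaxed molecules of the two sides at B3LYP-D3(BJ)/def2-TZVP//B3LYP-D3(BJ)/def2-SVP in the gas phase. The other functional on that basis set has a reaction energy of -71.6 kcal/mol in electronic energy between the separate, relaxed molecules of the two sides at PBE0-D3(BJ)/def2-TZVP//B3LYP-D3(BJ)/def2-SVP in the gas phase. The last single point yields a reaction energy of -75.7 kcal/mol in electronic energy between the separate, relaxed molecules of the two sides at ωB97X-D/def2-SVP//B3LYP-D3(BJ)/def2-SVP in the gas phase.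

Now I set each barrier against the one at the geometry's own level, in the same order. For the single point with the dispersion term left off, from B3LYP-D3(BJ)/def2-SVP to B3LYP/def2-SVP//B3LYP-D3(BJ)/def2-SVP the barrier, counted from the separated molecules, rises by 7.5 kcal/mol; both barriers are in electronic energy in the gas phase. I turn to the changed basis set, where from B3LYP-D3(BJ)/def2-SVP to B3LYP-D3(BJ)/def2-TZVP//B3LYP-D3(BJ)/def2-SVP the barrier, counted from the separated molecules, rises by 3.6 kcal/mol; both barriers are in electronic energy in the gas phase. On that basis set with the other functional, from B3LYP-D3(BJ)/def2-SVP to PBE0-D3(BJ)/def2-TZVP//B3LYP-D3(BJ)/def2-SVP the barrier, counted from the separated molecules, rises by 3.4 kcal/mol; both barriers are in electronic energy in the gas phase. The last entry is the basis set of the geometry with its further functional, and there from B3LYP-D3(BJ)/def2-SVP to ωB97X-D/def2-SVP//B3LYP-D3(BJ)/def2-SVP the barrier, counted from the separated molecules, rises by 4.5 kcal/mol; both barriers are in electronic energy in the gas phase.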